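`c1coc([C:9]2=[CH:2][CH:5]=[CH:1][C@H:6]2[SiH3:3])n1`

Once the silyl group lets go of C6, does it land on C9, the carbon that carries the oxazole ring, or on C1, the carbon on the other side? I begin with the reactant, `c1coc([C:9]2=[CH:2][CH:5]=[CH:1][C@H:6]2[SiH3:3])n1`. I read the five-membered ring atom by atom. C6 holds Si3 and one hydrogen. C9 holds the oxazole ring and is double-bonded to C2. C2 is joined to C5, C5 is double-bonded to C1, and C1 closes the ring back to C6. Both C9 and C1 are neighbours of C6. That gives me a fork with two branches.

I take path 2 to start with: `c1coc([C:9]2=[CH:2][CH:5]=[CH:1][C@H:6]2[SiH3:3])n1>>c1coc([C@@:9]2([SiH3:3])[CH:6]=[CH:1][CH:5]=[CH:2]2)n1`. Here Si3-C9 forms and Si3-C6 breaks. C6-C1 rises to a double bond, C2-C5 rises to a double bond, C9-C2 drops to a single bond, and C5-C1 drops to a single bond. Si3 and the oxazole ring end up on one carbon, C9.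

Now path 1: `c1coc([C:9]2=[CH:2][CH:5]=[CH:1][C@H:6]2[SiH3:3])n1>>c1coc([C:9]2=[CH:6][C@H:1]([SiH3:3])[CH:5]=[CH:2]2)n1`. Here Si3-C1 forms and Si3-C6 breaks. C6-C9 rises to a double bond, C5-C2 rises to a double bond, C1-C5 drops to a single bond, and C2-C9 drops to a single bond. The oxazole ring stays on C9, and C9 keeps a double bond, now to C6. Si3 ends up on C1, which also holds a hydrogen.

Three questions are open. How far apart are the two carbon-silicon distances at each saddle point? How high is each barrier? Which barrier is the smaller one, and by how much? I settle them in that order.

By bond order is meant the Wiberg bond order in the IAO basis, at B3LYP-D3(BJ)/def2-SVP. I go to the saddle point of path 2. In the optimised structure, Si3-C9 at the transition state of path 2, 2.15 Å, is shorter than Si3-C6, 2.21 Å. I do the same for path 1. Computed, Si3-C1 at the transition state of path 1, 2.15 Å, and Si3-C6, 2.16 Å, are about the same. I now set the two saddle points beside each other. The transition state is central in both paths. The two paths are about the same in the mean share of their change in bond order that the two forming and breaking bonds have made and the synchronicity, all at the transition state.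

Next, the heights. The level is ωB97M-V/def2-TZVP//B3LYP-D3(BJ)/def2-SVP in the gas phase, the energies are given in electronic energy and a barrier is counted from the reactant at its lowest located minimum, unless something else is named. In the calculation, going from path 1 to path 2 raises the barrier in electronic energy above the reactant at its lowest located minimum at ωB97M-V/def2-TZVP//B3LYP-D3(BJ)/def2-SVP in the gas phase by 1.9 kcal/mol, from 13.1 kcal/mol to 15.0 kcal/mol. Path 1 is favoured over path 2, of the paths computed.

What still differs between the two saddle points? I look at Si3-C6, the bond that both paths break. Si3-C6 at the transition state of path 2, 2.21 Å, is longer than that bond at the transition state of path 1, 2.16 Å.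

Now I compare the two ends of the paths. The reaction energy in electronic energy between the reactant and the product, each at its lowest located minimum at ωB97M-V/def2-TZVP//B3LYP-D3(BJ)/def2-SVP in the gas phase on path 1, 1.1 kcal/mol, is lower than that on path 2, 6.4 kcal/mol.

One comparison of barriers remains. The barrier in electronic energy above the reactant at its lowest located minimum at B3LYP-D3(BJ)/def2-SVP in the gas phase on path 2, 18.0 kcal/mol, is higher than that on path 1, 15.4 kcal/mol.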